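`O=[C:1]=[C:4](F)F.[CH:8]#[CH:9]>>O=[C:1]1[C:4](F)(F)[CH:9]=[CH:8]1` is the fluoro member; `COC[C:4](COC)=[C:1]=O.[CH:8]#[CH:9]>>COC[C:4]1(COC)[C:1](=O)[CH:8]=[CH:9]1` is the methoxymethyl member. As drawn, from left to right, either reaction is a [2+2] cycloaddition of a ketene with an alkyne to a cyclobutenone.

Both reactions share the same partner and the same bond changes. The alkyne is acetylene, with C8 and C9 each carrying one hydrogen, and the ketene supplies a cumulated chain of oxygen, C1 and C4. C4-C9 forms and C1-C8 forms, two new bonds, and these close a four-membered ring of C1, C4, C9 and C8. No bond is drawn as breaking. C4-C1 drops to a single bond, and C8-C9, a triple bond in acetylene, is drawn as a double bond in the ring. C1 keeps its oxygen as a ring carbonyl. What differs is the pair of substituents on C4. The fluoro member has two fluorine atoms there, which makes its ketene difluoroketene. The methoxymethyl member has two methoxymethyl groups there, each attached through its methylene carbon. In each member the substituents sit directly on C4, a reacting atom that takes on the new bond to C9 and is bonded to C1. The products are the matching cyclobutenones, with C4 now a ring atom bearing the two fluorine atoms or the two methoxymethyl groups.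

No lower barrier is named where the two lie within 1.0 kcal/mol; one set of geometries, from the gas phase, serves both media; every barrier below is an electronic energy at B3LYP-D3(BJ)/def2-SVP; the two barriers have one kind of zero: the separated molecules. The fluoro member comes to a barrier of 6.3 kcal/mol in the gas phase, the methoxymethyl member to one of 27.9 kcal/mol, a gap of 21.6 kcal/mol with the fluoro member as the lower. In a conductor-like polarizable continuum model of acetonitrile, the fluoro member has a barrier of 4.6 kcal/mol and the methoxymethyl member one of 25.9 kcal/mol, a gap of 21.3 kcal/mol with the fluoro member as the lower. The change from the gas phase to the conductor-like model of acetonitrile moves the fluoro member's barrier by -1.7 kcal/mol and the methoxymethyl member's by -2.0 kcal/mol; the gap, the methoxymethyl member's barrier less the fluoro member's, goes from +21.6 kcal/mol to +21.3 kcal/mol: a move of 0.3 kcal/mol. For the 60 pairs counted in this class, which 53 reactions make up, the same change of medium moves a barrier by 1.7 kcal/mol in the median and a pair's gap by 0.6 kcal/mol, sizes without sign; eight of ten gaps move by 1.4 kcal/mol or less; where the gap is called in the gas phase, in 50 pairs, the order holds in the conductor-like model of acetonitrile in 45, turns in none and is too close to call in 5; this pair is one of those counted. If a further pair of this class is in question, take the gap in the gas phase as the estimate of the gap in the conductor-like model of acetonitrile, usually to within 1.4 kcal/mol; a single barrier is another matter: its median move, 1.7 kcal/mol, is at least twice the gap's, 0.6 kcal/mol; these numbers leave aside how near the continuum model comes to the truth. This pair's own move of the gap, 0.3 kcal/mol, lies within the 1.4 kcal/mol of eight in ten; and the order stands: the lower barrier is the fluoro member's in the gas phase and in the conductor-like model of acetonitrile.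

How often such an estimate holds was counted on some computed cases of the class; for further cases it may hold less often.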